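`Cl[C:3]1=[CH:6][CH2:9][N:1]=[N:2][C@@H:7]1c1ccccc1`

A: Start with the groups. Chlorine sits on C3, a phenyl ring sits on C7, and C6 carries one hydrogen. C9 is a methylene carbon bonded to N1, C7 is bonded to N2, and N1 and N2 are joined by a double bond.

B: Which ring holds all that?

A: The reactant `ClC1=CCN=N[C@@H]1c1ccccc1` has a ring of six atoms. The whole step, with labels, is `Cl[C:3]1=[CH:6][CH2:9][N:1]=[N:2][C@@H:7]1c1ccccc1>>Cl/[C:3]([CH:6]=[CH2:9])=[CH:7]/c1ccccc1.[N:1]#[N:2]`.

B: What must change?

A: C9-N1 and C7-N2 break. C9-C6 rises to a double bond, C3-C7 rises to a double bond, and C6-C3 drops to a single bond. N2-N1 rises to a triple bond. Dinitrogen `N#N` departs from the diene `[CH2:9]=[CH:6]/[C:3](Cl)=[CH:7]\c1ccccc1`, which keeps the chlorine on C3 and the phenyl ring on C7. The step drawn here, read from left to right, is a retro-Diels-Alder loss of dinitrogen from a 3,6-dihydropyridazine to a diene.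

B: What would one expect from the structures alone?

A: The forecaster reasoned that turning the azo linkage into free dinitrogen would release a great deal of energy. It expected the conjugated diene with its aryl substituent to add to that drive. It concluded that the reaction energy should lie strongly below zero.

B: And the climb?

A: The forecaster pictured both carbon-nitrogen bonds stretching in one event. It reasoned that the phenyl ring and the developing C3-C7 double bond should delocalise the character at C7. It expected a barrier lower than for an unsubstituted ring.

B: So what does the calculation say?

A: One convention comes ahead of any number: barriers are counted from the reactant at its lowest located minimum; unless something else is named they are given in electronic energy, in the gas phase, at ωB97M-V/def2-TZVP//B3LYP-D3(BJ)/def2-SVP. The climb comes out as a 13.8 kcal/mol barrier in electronic energy above the reactant at its lowest located minimum at ωB97M-V/def2-TZVP//B3LYP-D3(BJ)/def2-SVP in the gas phase. On that height, the blind forecast of 26.0 kcal/mol for the barrier in electronic energy above the reactant at its lowest located minimum at ωB97M-V/def2-TZVP//B3LYP-D3(BJ)/def2-SVP in the gas phase lies 12.2 kcal/mol over the calculated value.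

B: Does the count have a second starting point?

A: Yes, the reactant end of the path, which carries a 13.8 kcal/mol barrier in electronic energy above the minimum at the reactant end of the path at ωB97M-V/def2-TZVP//B3LYP-D3(BJ)/def2-SVP in the gas phase.

B: What happens on the same geometries with other methods?

A: On the geometries optimised at B3LYP-D3(BJ)/def2-SVP, the saddle point's and those of the minima on both sides, the barrier in electronic energy above the reactant at its lowest located minimum in the gas phase comes to 9.4 kcal/mol at B3LYP-D3(BJ)/def2-SVP, 8.6 kcal/mol at B3LYP/6-31G(d), 12.3 kcal/mol at M06-2X/def2-TZVP and 13.8 kcal/mol at ωB97M-V/def2-TZVP.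

B: How do those compare with the method of the geometries?

A: Set against B3LYP-D3(BJ)/def2-SVP, B3LYP/6-31G(d)//B3LYP-D3(BJ)/def2-SVP moves the barrier, counted from the reactant at its lowest located minimum, by 0.8 kcal/mol, which counts as about the same, both in electronic energy in the gas phase. For the other method, set against B3LYP-D3(BJ)/def2-SVP, M06-2X/def2-TZVP//B3LYP-D3(BJ)/def2-SVP raises the barrier, counted from the reactant at its lowest located minimum, by 2.9 kcal/mol, both in electronic energy in the gas phase.

B: And a continuum medium?

A: Going from the gas phase to a conductor-like polarizable continuum model of acetonitrile at B3LYP-D3(BJ)/def2-SVP, in electronic energy, raises the barrier, counted from the reactant at its lowest located minimum, by 2.0 kcal/mol. The second model gives a parallel entry: going from the gas phase to the SMD (solvation model based on density) continuum model of acetonitrile at B3LYP-D3(BJ)/def2-SVP, in electronic energy, raises the barrier, counted from the reactant at its lowest located minimum, by 2.7 kcal/mol.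

B: The other solvent?

A: Going from the gas phase to a conductor-like polarizable continuum model of toluene at B3LYP-D3(BJ)/def2-SVP, in electronic energy, raises the barrier, counted from the reactant at its lowest located minimum, by 1.1 kcal/mol. Its second model completes the set: going from the gas phase to the SMD (solvation model based on density) continuum model of toluene at B3LYP-D3(BJ)/def2-SVP, in electronic energy, raises the barrier, counted from the reactant at its lowest located minimum, by 1.4 kcal/mol.

B: Where does the step lead?

A: The path closes with a reaction energy of -36.7 kcal/mol in electronic energy between the minima at the two ends of the path at ωB97M-V/def2-TZVP//B3LYP-D3(BJ)/def2-SVP in the gas phase. The same path carries a reaction energy of -32.9 kcal/mol in electronic energy between the minima at the two ends of the path at B3LYP-D3(BJ)/def2-SVP in the gas phase. The products stand at a reaction energy of -38.0 kcal/mol in electronic energy between the separate, relaxed molecules of the two sides at ωB97M-V/def2-TZVP//B3LYP-D3(BJ)/def2-SVP in the gas phase. The blind forecast of -42.0 kcal/mol for the reaction energy in electronic energy between the separate, relaxed molecules of the two sides at ωB97M-V/def2-TZVP//B3LYP-D3(BJ)/def2-SVP in the gas phase lies 4.0 kcal/mol under the calculated value.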